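`FC(F)[C:2]([CH:10]=[C:6]=[O:8])=[O:1].C[C:3]#[CH:9]>>C[c:3]1[o:1][c:2](C(F)F)[cH:10][c:6](=[O:8])[cH:9]1`

`FC(F)[C:2]([CH:10]=[C:6]=[O:8])=[O:1].CO[C:3]#[CH:9]>>CO[c:3]1[o:1][c:2](C(F)F)[cH:10][c:6](=[O:8])[cH:9]1`

The pair shown is made of two reactions of a single class: from left to right as drawn, a [4+2] cycloaddition of an alpha-oxoketene with an alkyne to a 4H-pyran-4-one each time.

The same molecule stands on the left-hand side of both reactions, `[O:8]=[C:6]=[CH:10][C:2](=[O:1])C(F)F`, in which C2 carries the ketone oxygen O1 and a difluoromethyl group and is joined through C10 to the ketene carbon C6. Its partner on that side is an alkyne in each case, with its triple bond between C3 and C9. The right-hand side of each reaction is a single molecule built around a six-membered ring with one oxygen atom in it. Two bonds are new on the right-hand side: O1-C3 forms and C6-C9 forms, and these join the two partners into the ring. No bond breaks as drawn. Of the bonds already present, O1-C2 drops to a single bond, C10-C6 drops to a single bond, C2-C10 rises to a double bond, and C3-C9, triple on the left, is double on the right. The one group that is changed is the group on C3: a methyl group in the methyl member, and in the methoxy member a methoxy group bound through its oxygen. On each side it stands directly on an atom whose bonds change: on the left, at the end of the triple bond opposite C9, which carries hydrogen; on the right, on the ring carbon between O1 and C9.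

A difference of 1.0 kcal/mol or less is too close to call; above that, the lower reaction energy is the more negative or less positive one; only the medium changes; the reaction energies stay electronic and at B3LYP-D3(BJ)/def2-SVP; structures are not part of the comparison: reactants and products are the gas-phase ones in both media; for both members the reaction energy is taken between the separate, relaxed molecules of the two sides, right-hand side less left-hand side.

The methyl member has a reaction energy of -62.8 kcal/mol in the gas phase, the methoxy member one of -73.5 kcal/mol; the two differ by 10.7 kcal/mol, with the methoxy member the lower.

Taken in a conductor-like polarizable continuum model of toluene, the reaction energy is -62.6 kcal/mol in the methyl member's case and -73.4 kcal/mol in the methoxy member's: a difference of 10.8 kcal/mol, and the methoxy member lies lower.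

Run the methoxy member's reaction forwards and the methyl member's backwards, on paper: the energy of that exchange is the methoxy member's reaction energy less the methyl member's.

On going from the gas phase to the conductor-like model of toluene the reaction energy of the methyl member shifts by +0.2 kcal/mol, the one of the methoxy member by +0.1 kcal/mol; that takes the difference from -10.7 kcal/mol to -10.8 kcal/mol: a change of 0.1 kcal/mol.

For this class the count runs over 333 pairs, which draw on 229 reactions: the median sizes are 0.6 kcal/mol for the shift of a reaction energy and 0.2 kcal/mol for the change of a difference; in eight pairs out of ten the change stays at 0.5 kcal/mol or less; 217 pairs can be ranked in the gas phase, and in the conductor-like model of toluene the ranking is unchanged in 207, reversed in none and lost, as too close, in 10; that count includes this pair.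

Looking ahead to the next pair of this class, estimate the difference in the conductor-like model of toluene by the one in the gas phase; eight times out of ten the two lie within 0.5 kcal/mol; the ranking is kept in 207 of 217 ranked pairs; one reaction energy alone shifts by 0.6 kcal/mol in the median, at least double the 0.2 kcal/mol of a difference; whether the continuum model is right in itself, these counts do not say.

Carried over unchanged, this pair's difference would be off by 0.1 kcal/mol, within the 0.5 kcal/mol allowed; the methoxy member stays the lower member, in the gas phase and in the conductor-like model of toluene.

How often such an estimate holds was counted on some computed cases of the class; for further cases it may hold less often.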